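Two bonds to make in `C[C:7](=[O:1])[CH:6]=[C:5]=[O:4].FC[C:10]#[CH:3]>>C[c:7]1[o:1][cH:3][c:10](CF)[c:5](=[O:4])[cH:6]1`, O1-C3 and C5-C10, and none to break outright. As drawn, from left to right, this step is a [4+2] cycloaddition of an alpha-oxoketene with an alkyne to a 4H-pyran-4-one. The alpha-oxoketene `C[C:7](=[O:1])[CH:6]=[C:5]=[O:4]` carries a ketone: C7 bears O1 and a methyl group and is joined to C6, a carbon with one hydrogen, which is double-bonded to the ketene carbon C5, and C5 is double-bonded to O4. The alkyne `[CH:3]#[C:10]CF` has a hydrogen on its terminal carbon C3 and a fluoromethyl group on its internal carbon C10. O1-C3 ties the ketone oxygen to the terminal alkyne carbon, and C5-C10 ties the ketene carbon to the internal one. O1-C7 drops to a single bond, C7-C6 rises to a double bond, C6-C5 drops to a single bond, and C3-C10 goes from triple to double. The product `C[c:7]1[cH:6][c:5](=[O:4])[c:10](CF)[cH:3][o:1]1` has a six-membered ring of O1, C3, C10, C5, C6 and C7, with O4 as the carbonyl oxygen on C5. Barriers are told in electronic energy, at B3LYP-D3(BJ)/def2-SVP; barriers are heights above the separated molecules; no structure was relaxed in a solvent model: each such model acts on the gas-phase geometries as they are. The barrier of this step is 13.9 kcal/mol in the gas phase, 17.3 kcal/mol in a conductor-like polarizable continuum model of acetonitrile; that makes a shift of +3.4 kcal/mol. With 277 steps of this class counted, the median of the shifts is +2.6 kcal/mol, and +1.4 kcal/mol to +3.3 kcal/mol is the span of eight in ten; this step belongs to those counted and lies above that span. Should a further step of the class come up, the barrier in the gas phase plus 2.6 kcal/mol serves as the estimate of the one in the conductor-like model of acetonitrile; that estimate has a margin of 1.2 kcal/mol, the farthest that the span runs from its median; what the margin covers is the shift's spread among the counted steps, not a model's error. Taking this step as the case, 13.9 kcal/mol plus 2.6 kcal/mol is 16.5 kcal/mol; in the conductor-like model of acetonitrile the calculation finds 17.3 kcal/mol, so that 0.8 kcal/mol lies between the two, inside the margin; the barrier in the gas phase, left as it is, lies 3.4 kcal/mol from the value computed in the conductor-like model of acetonitrile; a step past the span's end nearer the median may still be inside the margin, which goes by the longer side. This step's gas-phase barrier is better taken from ωB97M-V/def2-TZVP, which on the same geometries gives 22.2 kcal/mol.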